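`[Pd:4]([Br:1])(<-[C:3]1N(C=CN1c1c(C)cccc1C)c1c(cccc1C)C)[CH2:5][CH2:6]c1cc2c(cc1)n(cc2)C(=O)/C=C/c1ccccc1`

Pd4 holds C3, Br1 and the alkyl chain C5-C6, whose end carries an indole ring acylated at its nitrogen: `[Pd:4]([Br:1])(<-[C:3]1N(C=CN1c1c(C)cccc1C)c1c(cccc1C)C)[CH2:5][CH2:6]c1cc2c(cc1)n(cc2)C(=O)/C=C/c1ccccc1>>[PdH:4]<-1(<-[C:3]2N(C=CN2c2c(C)cccc2C)c2c(cccc2C)C)([Br:1])<-[CH2:5]=[CH:6]1c1cc2ccn(C(/C=C/c3ccccc3)=O)c2cc1`

The step is a beta-hydride elimination at palladium. The ligands of Pd4 at the start include a dixylyl imidazolylidene carbene and bromide. Behind both geometries and energies stands OrbMol v2, which is a neural network potential. Arrows in the drawing mark atoms through which ligands lend electrons to the metal, and arrows from neighbouring carbons stand together for one side-on hold. By the drawing, Pd4-H6 forms, and C6-H6 breaks; C6 joins Pd4 as part of the bound alkene. At the start H6 and C6 are held by Pd4 in an agostic contact, which the drawing does not show. On Pd4, C5 lies opposite C3 at the start and the former H6 opposite Br1 at the end; forms with the ligands rearranged were not computed. This is a single step of the cycle, from a complex treated as formed.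

The forecaster, given the drawing, the type of step and a note on the start, and no number, reasoned that the lean of C6-H6 into a vacant site on Pd4 had already paid for much of the activation, leaving a low barrier and a small motion: H6 slid onto the metal as C5 and C6 rotated side-on. It judged C5 unhappily placed opposite the strongly donating carbene carbon C3, an arrangement that weakened Pd4-C5 and pushed the system forward. In the product, it reasoned, the weaker alkene donor relieved that position and the new hydride sat comfortably opposite bromide, while electron-rich Pd4 could feed both the alkene and the antibonding orbital of C6-H6. It took the aryl group on C6 to stabilise the new alkene as in styrene, counted the acyl group on the indole nitrogen as too remote to matter, and set mild crowding from the xylyl rings against that gain. It therefore committed to a step slightly downhill, near thermoneutral, with a late saddle in which Pd4-H6 was almost formed and C6-H6 well stretched.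

The calculation followed the hydrogen from C6 to Pd4. At the outset C6-H6 is 1.25 Å, at the top 1.59 Å. For C6-H6 at the saddle point the guess was 1.45 Å, 0.14 Å too short. At the top Pd4-H6 is 1.58 Å, at the finish 1.53 Å. On Pd4-H6 at the saddle the forecaster offered 1.62 Å, which is 0.04 Å too long. The remaining contacts follow. Pd4-C6 is 2.27 Å at the outset and 2.23 Å at the top. Pd4-C5 is 2.02 Å at the outset, 2.10 Å at the top and 2.28 Å at the finish. C5-C6 goes from 1.47 Å at the outset to 1.41 Å at the top and to 1.36 Å at the finish. Pd4-Br1 moves from 2.45 Å at the outset to 2.51 Å at the top and to 2.57 Å at the finish. Pd4-C3 moves from 2.09 Å through 2.06 Å at the top to 2.00 Å. OrbMol v2 imitates ωB97M-V/def2-TZVPD, and a small network trained at that level on similar steps corrected its electronic energies. At the top the angle C6-H6-Pd4 is 89°, at the finish 65°. Barriers start from the starting minimum, as gas-phase electronic energy. This step has a 1.3 kcal/mol barrier. The barrier comes from a single starting conformer. The guess for the barrier, 4.0 kcal/mol, proved 2.7 kcal/mol too high. The end lies 7.2 kcal/mol below the start. For end minus start the forecast stood at -1.0 kcal/mol, 6.2 kcal/mol too high. In one direction, forward or back, the barrier lies near the method's error. Zero-point energy is not part of the electronic energies, while a hydrogen moves in this step.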